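Bonds to make and break in `CC[C:6](CC)=[O+:9][O-:5].C[OH:3]>>CC[C:6](CC)([O:9][OH:5])[O:3]C`: C6-O3 and O5-H3 form, and O3-H3 breaks. As drawn, from left to right, this step is an addition of the O-H bond of a single water or alcohol molecule across a carbonyl oxide, computed in the gas phase.

On the left, the carbonyl oxide is a chain of three atoms, C6, O9 and O5. C6 carries two ethyl groups and a double bond to O9, which has the formal positive charge, and the end atom O5 has the formal negative charge. Its partner is methanol, with a methyl group on O3 and H3 as the hydroxyl hydrogen. On the right stands one neutral molecule, `CC[C:6](CC)([O:3]C)[O:9][OH:5]`. H3 passes from O3 to O5, and O5 becomes the hydroxyl end of a hydroperoxide group. C6-O9 drops to a single bond. C6 now has four single bonds: to the two ethyl groups, to the methoxy group through O3, and to the hydroperoxide group through O9. Both formal charges are gone.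

Reaction energies are differences between the separate, relaxed molecules of the two sides; the geometries come from B3LYP-D3(BJ)/def2-SVP and stay the same at both levels; the energies are electronic, in the gas phase. The reaction energy of this step is -38.1 kcal/mol at B3LYP/def2-SVP, -43.7 kcal/mol at B3LYP-D3(BJ)/def2-SVP: the reaction energy shifts by -5.6 kcal/mol. Within the class, over 95 counted steps, the median shift is -4.5 kcal/mol, with eight of ten between -6.9 kcal/mol and -2.8 kcal/mol; this step is among those counted and lies inside that span. As to a further step of the class, take 4.5 kcal/mol off the value at B3LYP/def2-SVP, and the result estimates its reaction energy at B3LYP-D3(BJ)/def2-SVP, allowing 2.4 kcal/mol, as far as that span reaches from the median; such a margin covers the move from one level to the other and says nothing of the error left at the second. On this step: -38.1 kcal/mol less 4.5 kcal/mol gives -42.6 kcal/mol; the value computed at B3LYP-D3(BJ)/def2-SVP is -43.7 kcal/mol; 1.1 kcal/mol apart, inside the margin.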